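What lay before the forecaster was a pair of drawings and a list of bonds. The starting molecule is `O=[CH:4][CH:1]1C=C[C:5]1=[O:2]`, a ring of four carbon atoms that carries a ketone at C5 and, on the neighbouring carbon C1, a formyl group whose carbon is C4. The end point is `O=[CH:4][O:2][C:5]1=CC=[CH:1]1`, in which the same formyl carbon hangs on the oxygen O2. Also given were the level of theory, the medium and the questions to be answered. No energy, no length and no bond order of the calculation was to be seen.

What has to happen can be read off the drawings. C4-O2 forms and C1-C4 breaks, so the formyl group moves from carbon to oxygen. As drawn, C5-O2 and the ring's old C=C drop to single bonds, and the bonds from C1 and C5 to their unlabelled ring neighbours rise to double bonds. The four reacting atoms C1, C4, O2 and C5 close a ring of four atoms at the transition state.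

How did the forecaster reason toward a barrier? The forecaster argued that the product would govern the energetics. It reasoned that the new ring, with its two double bonds, would be costly to build, and that nothing in the molecule would offset this cost. The forecaster assumed that a shift of an acyl group through four centres should carry a large intrinsic barrier of its own. The cost of the product was expected to come on top of that.

What look did it give the transition state? The forecaster concluded that a reaction so costly should have a late transition state. The old bond from C1 to C4 was therefore expected to be substantially broken. The new bond from C4 to O2 was expected to be close to a stretched ester bond.

Now to the geometry of the calculation, beginning with the new bond. The optimised saddle point has C4-O2 measuring 1.68 Å at the transition state, and the same bond ends as C4-O2 measuring 1.37 Å at the product end of the path. On this distance, the blind forecast of 1.62 Å for C4-O2 at the transition state is 0.06 Å shorter than the calculated value and counts as a hit.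

The next question is the bond that holds the formyl group to the ring. It starts as C1-C4 measuring 1.50 Å at the reactant end of the path, and the saddle point shows C1-C4 measuring 2.33 Å at the transition state. The forecast of 2.15 Å for C1-C4 is 0.18 Å shorter than the calculated value.

How far have the two bonds come in terms of bonding? A word on terms is needed here: by bond order is meant the Wiberg bond order in the IAO basis, by charge the IAO charge, at B3LYP-D3(BJ)/def2-SVP. In the calculation, C4-O2 has made 54% of its change in bond order at the transition state, and C1-C4 has made 72% of its change in bond order. For the pair, on average the two forming and breaking bonds stand at 63% of their change in bond order. Concerning the place of the saddle point on the path, the blind forecast that the transition state would be late holds: this is a late transition state.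

Where does the charge go while the formyl group is in transit? The ring carbon carries -0.22 e on C1 at the reactant end of the path and -0.43 e on C1 at the transition state. The migrating carbon has 0.26 e on C4 at the reactant end of the path and 0.34 e on C4 at the transition state.

The shape of the path is settled in a few words: the path has a single stage.

What remains is the height of the climb. The convention comes before the energies: energies are given in electronic energy at M06-2X/def2-TZVP//B3LYP-D3(BJ)/def2-SVP in the gas phase, unless something else is named, and a barrier is counted from the minimum at the reactant end of the path. Between its two ends the step has a reaction energy of 45.0 kcal/mol in electronic energy between the minima at the two ends of the path at M06-2X/def2-TZVP//B3LYP-D3(BJ)/def2-SVP in the gas phase. Two other functionals were tried on the same structures. One of them yields a 77.4 kcal/mol barrier in electronic energy above the minimum at the reactant end of the path at B3LYP-D3(BJ)/def2-SVP in the gas phase. The other yields a 78.8 kcal/mol barrier in electronic energy above the minimum at the reactant end of the path at ωB97M-V/def2-TZVP//B3LYP-D3(BJ)/def2-SVP in the gas phase. At the level to which the question was put, the calculation arrives at a 78.2 kcal/mol barrier in electronic energy above the minimum at the reactant end of the path at M06-2X/def2-TZVP//B3LYP-D3(BJ)/def2-SVP in the gas phase. Against this value, the blind forecast of 52.0 kcal/mol for the barrier in electronic energy above the minimum at the reactant end of the path at M06-2X/def2-TZVP//B3LYP-D3(BJ)/def2-SVP in the gas phase lies 26.2 kcal/mol under the calculated value.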